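I look at `C[C:2](C)=[CH:6]/[C:4](N)=[CH:3]\N` and retell the forecaster's first thought. The forecaster pictured a chain of four carbons whose two ends would swing toward each other and join. I check that against the drawing. The chain runs C2, C6, C4, C3. C2 carries two methyl groups. C3 carries an amino group, and so does C4. In the product `C[C:2]1(C)[CH:6]=[C:4](N)[C@@H:3]1N` the four carbons are a ring. One bond is new: C2-C3 forms. C2-C6 drops to a single bond. C4-C3 drops to a single bond. C4-C6 rises to a double bond. I commit to that bookkeeping and move on.

Now the reasoning toward the barrier. The forecaster reasoned that closing a small ring from an open chain should cost a great deal of energy. It mistakenly thought that the two methyl groups on C2 would help the ends approach; on an end carbon of the chain they crowd that approach instead. It reasoned that the amino groups would push electron density into the chain, and that this should make the end carbons easier to bend toward each other. The forecaster concluded that the barrier should be reduced from that of an ordinary closure of this kind.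

Next the look of the saddle point. The forecaster assumed that the step would cost energy overall. It reasoned that the ring would have to be close to shut before the top of the path is reached. The forecaster expected a late transition state. It expected a rather short separation between the two ends there.

Now I ask what the calculation gives. I start with the course of the path: the path has a single stage. Then the geometry. The calculation gives a C2-C3 distance of 2.29 Å at the transition state, and then a C2-C3 distance of 1.60 Å at the product end of the path. How far has the new bond come? One convention is needed here: by bond order is meant the Wiberg bond order in the IAO basis, by charge the IAO charge, at B3LYP-D3(BJ)/def2-SVP. The calculation gives a C2-C3 bond order of 0.45 at the transition state, and C2-C3 has covered 46% of the way to its product bond order. The other three bonds of the ring at the same point are a C2-C6 bond order of 1.31, a C4-C6 bond order of 1.47 and a C4-C3 bond order of 1.23.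

Now the energies, and a second convention: energies are given in electronic energy at ωB97M-V/def2-TZVP//B3LYP-D3(BJ)/def2-SVP in the gas phase, unless something else is named, and a barrier is counted from the minimum at the reactant end of the path. For the climb, on this one geometry the barrier in electronic energy above the minimum at the reactant end of the path in the gas phase comes to 45.9 kcal/mol at B3LYP-D3(BJ)/def2-SVP, 50.6 kcal/mol at M06-2X/def2-TZVP and 49.0 kcal/mol at ωB97M-V/def2-TZVP. From end to end the calculation gives a reaction energy of 3.8 kcal/mol in electronic energy between the minima at the two ends of the path at ωB97M-V/def2-TZVP//B3LYP-D3(BJ)/def2-SVP in the gas phase.

I go through the items one by one. On the height of the climb: the blind forecast of 36.0 kcal/mol for the barrier in electronic energy above the minimum at the reactant end of the path at ωB97M-V/def2-TZVP//B3LYP-D3(BJ)/def2-SVP in the gas phase came out 13.0 kcal/mol too low. On the distance between the ends: the blind forecast of 2.12 Å for C2-C3 at the transition state came out 0.17 Å too short. On the position of the saddle point: the blind forecast that the transition state would be late does not hold: the saddle point is central.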